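`O=[C:3]=[CH:8]Cl.C[CH:1]=[O:2]>>C[C@H:1]1[C@H:8](Cl)[C:3](=O)[O:2]1`

`O=[C:3]=[CH:8]Cl.FC(F)(F)[CH:1]=[O:2]>>O=[C:3]1[C@H:8](Cl)[C@@H:1](C(F)(F)F)[O:2]1`

The two reactions shown share their class: either one, taken from left to right as drawn, is a [2+2] cycloaddition of a ketene with a carbonyl compound to a beta-lactone.

The single change: the methyl group of the methyl member is a trifluoromethyl group in the trifluoromethyl member. On the left-hand side of each reaction stand two separate molecules. One is the ketene, identical in both members: C8 carries a chlorine and a hydrogen and is doubly bonded to C3, and C3 is doubly bonded to an oxygen that has no label. The other is the carbonyl compound, in which C1 is doubly bonded to O2 and carries a hydrogen and the varied group. On the right-hand side stands one molecule, a beta-lactone with a four-membered ring. Going round that ring, the atoms are C1, C8, C3 and O2, and O2 closes back onto C1. The right-hand side has two bonds that the left-hand side lacks: C8-C1 forms and C3-O2 forms. Gone are the double bonds C8-C3 and C1-O2: each drops to a single bond. The changed group sits directly on C1 on both sides, an atom whose bonds change: on the left on the carbonyl carbon, on the right on the ring carbon bonded to C8 and O2.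

What is compared throughout is the electronic reaction energy at B3LYP-D3(BJ)/def2-SVP; in the solvent model no structure is relaxed again: reactants and products stand as optimised in the gas phase; one definition serves both members: right-hand side less left-hand side, taken between the separate, relaxed molecules of the two sides; lower means further towards the negative; at 1.0 kcal/mol or less apart, two reaction energies are too close to call.

In the gas phase the methyl member shows a reaction energy of -37.4 kcal/mol, the trifluoromethyl member one of -42.2 kcal/mol; the trifluoromethyl member's reaction energy is the lower of the two, by 4.8 kcal/mol.

For the reaction energy in a conductor-like polarizable continuum model of acetonitrile the calculation returns -37.9 kcal/mol for the methyl member and -42.6 kcal/mol for the trifluoromethyl member; the difference comes to 4.7 kcal/mol, and the lower value belongs to the trifluoromethyl member.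

Run the trifluoromethyl member's reaction forwards and the methyl member's backwards, on paper: the energy of that exchange is the trifluoromethyl member's reaction energy less the methyl member's.

The methyl member's reaction energy shifts by -0.5 kcal/mol between the gas phase and the conductor-like model of acetonitrile; the trifluoromethyl member's shifts by -0.4 kcal/mol; the difference reads -4.8 kcal/mol in the gas phase and -4.7 kcal/mol in the conductor-like model of acetonitrile and so changes by 0.1 kcal/mol.

The count for this class covers 461 pairs built from 357 reactions: one reaction energy shifts by 0.5 kcal/mol and a pair's difference by 0.3 kcal/mol (median sizes); in eight pairs out of ten the difference changes by 0.8 kcal/mol at most; ranking is possible in the gas phase for 393 pairs: in the conductor-like model of acetonitrile the ranking comes out the same in 383, opposite in none, too close to call in 10; this pair is part of that count.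

For one more pair from the class, the difference in the gas phase serves as the estimate in the conductor-like model of acetonitrile, to within 0.8 kcal/mol eight times out of ten; the ranking is kept in 383 of 393 ranked pairs; one reaction energy alone shifts by 0.5 kcal/mol in the median, more than the 0.3 kcal/mol of a difference but short of double; agreement between the two settings is counted; the accuracy of the continuum model is a separate matter.

In this pair the difference changes by 0.1 kcal/mol, within the rule's 0.8 kcal/mol; the ranking is the same both times: the trifluoromethyl member lies lower in the gas phase and in the conductor-like model of acetonitrile.

How often such an estimate holds was counted on some computed cases of the class; for further cases it may hold less often.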